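I begin with what the forecaster could see. It had the structures, the bonds that change, the level and the medium. It had no number from the calculation. I take the same start.

The step as drawn is `O=c1o[cH:1][cH:2][cH:9][cH:5]1.C[C:3]#[C:8]C=O>>C[C:3]1=[C:8](C=O)[C@@H:1]2OC(=O)[C@H:5]1[CH:9]=[CH:2]2`. The step drawn here, read from left to right, is a Diels-Alder reaction of a 2-pyrone with an alkyne. Partner A is `O=c1[cH:5][cH:9][cH:2][cH:1]o1`, which bears C1, C2, C5 and C9, and partner B is `C[C:3]#[C:8]C=O`, which bears C3 and C8.

I read the drawing. Partner A is a six-membered ring. C1 is bonded to the ring oxygen, and C5 is bonded to the carbonyl carbon of the lactone. C3 carries the methyl group, and C8 carries the aldehyde group. Two bonds form: C5-C3 and C1-C8. C9-C2 rises to a double bond, C3-C8 drops from a triple to a double bond, and C1-C2 and C5-C9 drop to single bonds. In the product the lactone unit spans C5 and C1 as a bridge.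

Now the forecast. The forecaster reasoned that partner A would give up its ring stabilization on the way to the transition state. It judged the alkyne a poor partner despite the aldehyde group. Both points should push the barrier up. The forecaster argued that both forming bonds should stay long at the transition state. It reasoned that the methyl group on C3 should leave C5-C3 longer than C1-C8. The forecaster pictured a central transition state. It reasoned that bond formation should have come some way by then, while the loss of ring stabilization and the making of the new alkene should remain incomplete.

I turn to the calculation and start with geometry. The saddle point has C5-C3 measuring 2.16 Å at the transition state. The forecast of 2.32 Å for C5-C3 is 0.16 Å longer than the calculated value. The other new bond comes next, and the optimised structure has C1-C8 measuring 2.23 Å. The forecast of 2.20 Å for C1-C8 is 0.03 Å shorter than the calculated value and counts as a hit. The guess that C5-C3 would be longer than C1-C8 does not hold. My yardstick sits at the other end of the path, with C5-C3 measuring 1.53 Å at the product end of the path and C1-C8 measuring 1.52 Å.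

Lengths alone leave me short of a measure, so I add one. By bond order is meant the Wiberg bond order in the IAO basis, by charge the IAO charge, at B3LYP-D3(BJ)/def2-SVP. The saddle point carries a bond order of 0.37 for C5-C3 at the transition state and a bond order of 0.32 for C1-C8. C5-C3 has made 37% of its change in bond order, and C1-C8 has made 32% of its change in bond order. On average the two forming bonds stand at 35% of their change in bond order. The blind forecast that the transition state would be central does not hold: the transition state is early. The path has a single stage, with a synchronicity of 0.93 at the transition state. Inside the two partners I note a bond order of 2.31 for C3-C8 at the transition state and a bond order of 1.47 for C9-C2.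

Does charge move between the partners? Partner A has given up 0.07 e of charge at the transition state, and partner B has taken up 0.07 e of charge at the transition state. The frontier orbitals belong beside that. The gap from the HOMO of partner A to the LUMO of partner B at B3LYP-D3(BJ)/def2-SVP, 4.9 eV, is smaller than the gap from the HOMO of partner B to the LUMO of partner A at B3LYP-D3(BJ)/def2-SVP, 5.5 eV.

Energies now. Unless something else is named, an energy here is a free energy (harmonic, 1 M) at ωB97M-V/def2-TZVP on geometries from B3LYP-D3(BJ)/def2-SVP in the gas phase, and a barrier is counted from the separated molecules. Reshaping comes at a price, and for one partner the calculation needs 20.2 kcal/mol of electronic energy to distort partner A into its transition-state shape at B3LYP-D3(BJ)/def2-SVP in the gas phase. For the other it needs 14.9 kcal/mol of electronic energy to distort partner B into its transition-state shape at B3LYP-D3(BJ)/def2-SVP in the gas phase. Against that stands an electronic interaction energy of -17.2 kcal/mol between the two distorted partners at the transition state at B3LYP-D3(BJ)/def2-SVP in the gas phase. The whole step closes with a reaction energy in free energy (harmonic, 1 M) between the separate, relaxed molecules of the two sides at ωB97M-V/def2-TZVP//B3LYP-D3(BJ)/def2-SVP in the gas phase that comes to -25.6 kcal/mol.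

Last question: how high is the climb? On the electronic surface I find a 17.8 kcal/mol barrier in electronic energy above the separated molecules at B3LYP-D3(BJ)/def2-SVP in the gas phase. In free energy the climb comes out as a 33.6 kcal/mol barrier in free energy (harmonic, 1 M) above the separated molecules at ωB97M-V/def2-TZVP//B3LYP-D3(BJ)/def2-SVP in the gas phase. The blind forecast of 27.0 kcal/mol for the barrier in free energy (harmonic, 1 M) above the separated molecules at ωB97M-V/def2-TZVP//B3LYP-D3(BJ)/def2-SVP in the gas phase lies 6.6 kcal/mol under the calculated value.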